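What is the barrier of the step `CS/[CH:5]=[CH:4]/[CH:2]=[CH2:3].c1cc(C[CH:7]=[O:8])co1>>CS[C@@H:5]1[CH:4]=[CH:2][CH2:3][O:8][C@H:7]1Cc1ccoc1`, and what values does the same saddle point give at different levels of theory?

In the first reactant, `[CH2:3]=[CH:2]/[CH:4]=[CH:5]/SC`, a methylthio group sits on C5, one end of the four-carbon chain that runs through C4 and C2 to C3, and C3 is a bare methylene end. In the second reactant, `[O:8]=[CH:7]Cc1ccoc1`, C7 carries the oxygen O8 and a methylene group that ties it to the furan ring.

As drawn, from left to right, this step is a hetero-Diels-Alder reaction of a diene with a heterodienophile.

The new bonds C5-C7 and C3-O8 close a six-membered ring, the one drawn in the product `CS[C@@H:5]1[CH:4]=[CH:2][CH2:3][O:8][C@H:7]1Cc1ccoc1`. C4-C2 rises to a double bond. C5-C4 drops to a single bond, C2-C3 drops to a single bond and C7-O8 drops to a single bond. The transition state studied is exo.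

The forecaster reasoned that the sulfur group on C5 would make the diene the nucleophile and the carbonyl carbon C7 the electrophile. It reasoned that a carbonyl partner would be sluggish with no Lewis acid present. The forecaster thought that lost entropy and a poor electronic match would add to the barrier as well. The forecaster argued that the step would run downhill because two sigma bonds would replace two pi bonds. One of the new bonds should be a strong carbon-oxygen bond. The gain should be smaller than in an all-carbon cycloaddition because a carbonyl pi bond should be relatively strong.

Now to the energies: unless the sentence names something else, read every energy as electronic energy at ωB97M-V/def2-TZVP on geometries from B3LYP-D3(BJ)/def2-SVP in the gas phase and every barrier as measured from the separated molecules. The saddle point carries a barrier of 25.7 kcal/mol at ωB97M-V/def2-TZVP//B3LYP-D3(BJ)/def2-SVP in the gas phase, in electronic energy, above the separated molecules. The blind forecast of 27.0 kcal/mol for the barrier in electronic energy above the separated molecules at ωB97M-V/def2-TZVP//B3LYP-D3(BJ)/def2-SVP in the gas phase lies 1.3 kcal/mol over the calculated value and counts as a hit.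

The same saddle point can also be quoted at other levels. Level after level on the same structures (the saddle point and the minima on both sides, from B3LYP-D3(BJ)/def2-SVP), the barrier in electronic energy above the separated molecules in the gas phase reads 19.6 kcal/mol at B3LYP-D3(BJ)/def2-SVP, 18.7 kcal/mol at B3LYP-D3(BJ)/6-31G(d), 21.5 kcal/mol at M06-2X/6-31G(d), 25.8 kcal/mol at M06-2X/def2-TZVP and 25.7 kcal/mol at ωB97M-V/def2-TZVP. Taking the geometry level as reference, from B3LYP-D3(BJ)/def2-SVP to B3LYP-D3(BJ)/6-31G(d)//B3LYP-D3(BJ)/def2-SVP the barrier, counted from the separated molecules, moves by 0.9 kcal/mol: the two values count as about the same; both barriers are in electronic energy in the gas phase. Next, from B3LYP-D3(BJ)/def2-SVP to M06-2X/6-31G(d)//B3LYP-D3(BJ)/def2-SVP the barrier, counted from the separated molecules, rises by 1.9 kcal/mol; both barriers are in electronic energy in the gas phase. Finally, from B3LYP-D3(BJ)/def2-SVP to M06-2X/def2-TZVP//B3LYP-D3(BJ)/def2-SVP the barrier, counted from the separated molecules, rises by 6.2 kcal/mol; both barriers are in electronic energy in the gas phase.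

The last question is where the step leads. The step has a reaction energy of -22.7 kcal/mol at ωB97M-V/def2-TZVP//B3LYP-D3(BJ)/def2-SVP in the gas phase, in electronic energy, between the minima at the two ends of the path. It also has a reaction energy of -19.1 kcal/mol at B3LYP-D3(BJ)/def2-SVP in the gas phase, in electronic energy, between the minima at the two ends of the path. The calculation finds a reaction energy of -27.5 kcal/mol at ωB97M-V/def2-TZVP//B3LYP-D3(BJ)/def2-SVP in the gas phase, in electronic energy, between the separate, relaxed molecules of the two sides. The blind forecast of -17.0 kcal/mol for the reaction energy in electronic energy between the separate, relaxed molecules of the two sides at ωB97M-V/def2-TZVP//B3LYP-D3(BJ)/def2-SVP in the gas phase lies 10.5 kcal/mol over the calculated value.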